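How high is the barrier for carrying the ethylphenyl ring past the benzothiophene in this compound, and what shape does the molecule take on the way over? Here is the drawing to keep in front of you: `C[CH2:5][c:1]1ccc[cH:8][c:4]1-[c:7]1[cH:2]ccc2cc(CN3CC(C(=O)O)C3)[s:9][c:10]21`. OrbMol v2 (a neural network potential) provided the energies and coordinates. Read from the left, an ethyl group hangs on a benzene ring, and that ring is tied through the single bond C4-C7 to the benzene half of a benzothiophene. S9 sits in the thiophene half, and the carbon beside S9 carries a methylene that leads to the nitrogen of an azetidine, with a carboxylic acid on the ring carbon opposite that nitrogen. This whole tail hangs off the far end of the fused pair, away from C4-C7, and I leave it out of the story here. The motion belongs to the bond between the rings. What happens here is a biaryl-type turn through the plane. Of the four atoms beside the axis, C10 belongs to a fused ring, C2 bears a hydrogen, C1 bears a methylene carbon and C8 bears a hydrogen. Going through the plane brings C1 past C2 and C8 past C10. Those two meetings open the questions I had. How far do the rings stand from a common plane at rest? How tight do the contacts get on each edge? Does C4-C7 stretch on the way through, and does the angle at C4 open? Which end lies lower? Take the shape first, at the three points. The twist of one ring against the other moves from about 75° through 1° at the saddle to about 75°. The torsion C1-C4-C7-C10 measures 179° at the transition state. The hydrogens carry the next part of the story. At the transition state, where C1 meets C2, H5···H2 is down to 1.73 Å. On the edge where C8 faces C10, the closest contact at the saddle point is H8···S9 at 2.15 Å. The frame itself comes after that. C4-C7 is 1.49 Å in the first minimum, 1.51 Å in the transition state and 1.49 Å in the second minimum. The angle C1-C4-C7 reads 126° in the transition state, against 122° in the first minimum and 121° in the second minimum. The potential was trained to match ωB97M-V/def2-TZVPD. Now the energies. Numbers mean gas-phase electronic energy, measured from the starting form, save where noted. The turn goes over a saddle point 16.2 kcal/mol above the start in electronic energy, and the same crossing carries 17.9 kcal/mol as the free energy of activation at 298 K (Grimme's treatment of low modes). The path was traced from one starting conformer. End minus start is 0.1 kcal/mol in electronic energy, too little to call one the lower. In free energy at 298 K, the end minus the start is 0.4 kcal/mol. A second flat form, C1 beside C10, was left out.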